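`CS[C:1]1=[C:8](C)[C@@H:4]2[C:11](C)=[CH:3][C@H:9]1[C:2](=O)[O:6]2>>CS[c:1]1[cH:9][cH:3][c:11](C)[cH:4][c:8]1C.O=[C:2]=[O:6]`

`CO[C:1]1=[C:8](C)[C@@H:4]2[C:11](C)=[CH:3][C@H:9]1[C:2](=O)[O:6]2>>CO[c:1]1[cH:9][cH:3][c:11](C)[cH:4][c:8]1C.O=[C:2]=[O:6]`

The two reactions shown share their class: either one, taken from left to right as drawn, is a retro-Diels-Alder loss of carbon dioxide from the bicyclic adduct of a 2-pyrone and an alkyne.

Same in both: one molecule on the left-hand side, two on the right-hand side. The left is a bicycle: a six-membered carbon ring C1, C8, C4, C11, C3, C9 with double bonds C1-C8 and C3-C11, and a bridge from C9 through the carbonyl carbon C2 and O6 to C4. The right is carbon dioxide, made of C2 and O6, plus a benzene ring on those six ring carbons. Gone on the right: C9-C2 and C4-O6, the two bonds that hold the bridge to the ring. No bond joins two atoms that were unbonded on the left. O6-C2 rises to a double bond. C9-C1, C9-C3, C4-C8 and C11-C4 gain double-bond character, while C1-C8 and C3-C11 become ring bonds of the benzene ring.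

The one change between members is the group on C1: methylthio, attached through sulfur, in the methylthio member; methoxy, attached through oxygen, in the methoxy member. On the left, C1 is a doubly bonded carbon next to C9, one of the two ring atoms that lose a bridge bond. On the right, the group is on C1 as a benzene ring carbon, still next to C9.

Both reaction energies are defined alike: the difference between the separate, relaxed molecules of the two sides, with the left-hand side subtracted; reaction energies are ranked with their signs, the more negative being the lower, and not ranked at 1.0 kcal/mol or less apart; the structures of reactants and products were optimised once, at B3LYP-D3(BJ)/def2-SVP, and their harmonic frequencies come from that level too; what is compared throughout is the reaction energy at B3LYP-D3(BJ)/def2-SVP in the gas phase; each free energy is that of ideal gases at 1 atm and 298.15 K; two product molecules have more free motion than the one reactant had, and only the free energy counts that gain of entropy.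

In electronic energy, -42.9 kcal/mol is computed as the reaction energy of the methylthio member, -46.9 kcal/mol as that of the methoxy member; the two differ by 4.0 kcal/mol, with the methoxy member the lower.

Taken in free energy, the reaction energy is -56.9 kcal/mol in the methylthio member's case and -60.2 kcal/mol in the methoxy member's; the methoxy member's reaction energy is the lower of the two, by 3.3 kcal/mol.

Subtracting the methylthio member's reaction energy from the methoxy member's gives the energy of a formal exchange: the methoxy member's reaction forwards, the methylthio member's backwards.

The methylthio member's reaction energy shifts by -14.0 kcal/mol between electronic energy and free energy; the methoxy member's shifts by -13.3 kcal/mol; that takes the difference from -4.0 kcal/mol to -3.3 kcal/mol: a change of 0.7 kcal/mol.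

In this class, where 326 pairs of 245 reactions are counted, the median shift of a reaction energy is 13.4 kcal/mol in size, the median change of a difference 0.4 kcal/mol; eight in ten differences change by 0.8 kcal/mol or less; a lower member is named in electronic energy in 247 pairs; in free energy that member stays lower in 213, gives way in none, and the call is too close in 34; that count includes this pair.

Looking ahead to the next pair of this class, the difference in electronic energy is kept as the estimate in free energy, with 0.8 kcal/mol either way covering eight cases out of ten; the ranking is kept in 213 of 247 ranked pairs; the 0.4 kcal/mol of a difference compares with 13.4 kcal/mol for a reaction energy on its own: at least double; what is measured is the change of the kind of energy, not the error of the harmonic treatment.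

The rule, applied to this pair, misses by 0.7 kcal/mol, within the 0.8 kcal/mol allowed; the methoxy member stays the lower member, in electronic energy and in free energy.

How often such an estimate holds was counted on some computed cases of the class; for further cases it may hold less often.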